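Read as drawn, the step `C/[C:5]([CH:7]=O)=[C:3](\C)[CH2:8]O>>O=[CH:7][CH2:8]O.C[C:5]#[C:3]C` starts from an open-chain molecule whose carbon-carbon double bond, C3-C5, carries two groups at each end: C5 holds a methyl group and the formyl carbon C7, and C3 holds a methyl group and the hydroxymethyl carbon C8. By its class are meant the steps of two public data sets, computed anew, that share its pattern of bonds formed, broken and changed in order between the same elements. The reactant `C/[C:5]([CH:7]=O)=[C:3](\C)[CH2:8]O` is a tetrasubstituted alkene: no hydrogen stands on C3 or C5, and its four-carbon chain runs C7, C5, C3, C8. The double bond is drawn with the two methyl groups cis to each other; C7 and C8 are likewise cis. C7 bears one hydrogen and a doubly bonded oxygen, and C8 bears two hydrogens and a hydroxyl oxygen. Neither oxygen is a reacting atom, and no bond to hydrogen is among the bonds that change. The bonds C8-C3 and C5-C7 break, and the bond C8-C7 forms. Each breaking bond joins a chain end to an alkene carbon, and the forming bond joins the two chain ends to each other. C3-C5 is drawn as a double bond in the reactant and as a triple bond in the product. At the saddle point, C3, C5, C7 and C8 form a ring of four atoms. One molecule gives two: what is new is the C8-C7 bond of glycolaldehyde `O=CCO`, an aldehyde with a hydroxymethyl group on its carbonyl carbon, and the triple bond of the dimethyl alkyne `C[C:5]#[C:3]C`, in which C3 and C5 each bear one methyl group. The geometries come from B3LYP-D3(BJ)/def2-SVP; the barriers, electronic energies in the gas phase, count from the minimum at the reactant end of the path. This step's barrier is 98.4 kcal/mol at B3LYP/def2-SVP and 98.9 kcal/mol at B3LYP-D3(BJ)/def2-SVP: it moves by +0.5 kcal/mol. The class's own record, 64 steps computed alike: a median move of -0.1 kcal/mol, eight of ten from -0.8 kcal/mol to +0.5 kcal/mol: this step lies at the upper edge of that span. The class's median move, -0.1 kcal/mol, is small: what counts on a next step of this class computed alike is the allowance: the barrier at B3LYP/def2-SVP with the median added came within 0.7 kcal/mol of the barrier at B3LYP-D3(BJ)/def2-SVP in eight of ten or more of these steps. For this step the sum is 98.3 kcal/mol and the barrier at B3LYP-D3(BJ)/def2-SVP 98.9 kcal/mol: 0.6 kcal/mol apart, within the allowance; without the median added the miss is 0.5 kcal/mol; this step is itself among the 64 steps counted.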